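In `C[C:8](=[CH2:4])[C:9](F)=[CH2:5].CCC/[CH:7]=[N:1]/C>>CCC[C@@H:7]1[CH2:4][C:8](C)=[C:9](F)[CH2:5][N:1]1C`, a methyl group sits on C8 and a fluorine atom on C9, the two inner carbons of the chain C4, C8, C9, C5, while C4 and C5 are unsubstituted methylene ends. The imine partner bears a propyl group on C7 and a methyl group on N1. C4-C7 forms and C5-N1 forms, so a ring of six atoms closes. C8-C9 rises to a double bond, C4-C8 drops to a single bond, C9-C5 drops to a single bond, and C7-N1 drops to a single bond. The step drawn here, read from left to right, is a hetero-Diels-Alder reaction of a diene with a heterodienophile.

The forecaster reasoned that a neutral imine with no activating group makes a poor partner. The forecaster judged that the methyl group and the fluorine atom give only a small net push. One would therefore expect a high barrier. The forecaster argued that two new sigma bonds replace two pi bonds, so the reaction should release a large amount of energy. The new carbon-nitrogen bond was thought to be somewhat weaker than a carbon-carbon one.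

How high the climb is needs a convention: unless something else is named, barriers are counted from the separated molecules and given in electronic energy, in the gas phase, at ωB97M-V/def2-TZVP//B3LYP-D3(BJ)/def2-SVP. The path computed for this step runs through the endo saddle point. In the calculation, the step has a barrier that comes to 29.1 kcal/mol in electronic energy above the separated molecules at ωB97M-V/def2-TZVP//B3LYP-D3(BJ)/def2-SVP in the gas phase. For the height of the climb, the blind forecast of 30.0 kcal/mol for the barrier in electronic energy above the separated molecules at ωB97M-V/def2-TZVP//B3LYP-D3(BJ)/def2-SVP in the gas phase was 0.9 kcal/mol too high, which counts as a hit.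

The same structures can be taken through other levels. On the geometries optimised at B3LYP-D3(BJ)/def2-SVP, the saddle point's and those of the minima on both sides, the barrier in electronic energy above the separated molecules in the gas phase comes to 22.7 kcal/mol at B3LYP-D3(BJ)/def2-SVP, 26.7 kcal/mol at M06-2X/6-311+G(d,p), 28.6 kcal/mol at M06-2X/def2-TZVP, 26.3 kcal/mol at ωB97X-D/def2-SVP and 29.1 kcal/mol at ωB97M-V/def2-TZVP. Each of the other levels can be set against the level of the geometries. For the first of them, going from B3LYP-D3(BJ)/def2-SVP to M06-2X/6-311+G(d,p)//B3LYP-D3(BJ)/def2-SVP, in electronic energy in the gas phase, raises the barrier, counted from the separated molecules, by 4.0 kcal/mol. For the second, going from B3LYP-D3(BJ)/def2-SVP to M06-2X/def2-TZVP//B3LYP-D3(BJ)/def2-SVP, in electronic energy in the gas phase, raises the barrier, counted from the separated molecules, by 5.9 kcal/mol. For the third, going from B3LYP-D3(BJ)/def2-SVP to ωB97X-D/def2-SVP//B3LYP-D3(BJ)/def2-SVP, in electronic energy in the gas phase, raises the barrier, counted from the separated molecules, by 3.6 kcal/mol.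

The surroundings come next, with two continuum models for one solvent. The barrier, counted from the separated molecules, moves by 0.6 kcal/mol on the way from the gas phase into a conductor-like polarizable continuum model of acetonitrile, at B3LYP-D3(BJ)/def2-SVP, in electronic energy: the two values count as about the same. The barrier, counted from the separated molecules, moves by 0.1 kcal/mol on the way from the gas phase into the SMD (solvation model based on density) continuum model of acetonitrile, at B3LYP-D3(BJ)/def2-SVP, in electronic energy: the two values count as about the same. The second solvent also comes with two models. The barrier, counted from the separated molecules, moves by 0.3 kcal/mol on the way from the gas phase into a conductor-like polarizable continuum model of toluene, at B3LYP-D3(BJ)/def2-SVP, in electronic energy: the two values count as about the same. The barrier, counted from the separated molecules, moves by 0.2 kcal/mol on the way from the gas phase into the SMD (solvation model based on density) continuum model of toluene, at B3LYP-D3(BJ)/def2-SVP, in electronic energy: the two values count as about the same.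

The path shows a -31.3 kcal/mol reaction energy in electronic energy between the minima at the two ends of the path at B3LYP-D3(BJ)/def2-SVP in the gas phase. The step has a -31.6 kcal/mol reaction energy in electronic energy between the minima at the two ends of the path at ωB97M-V/def2-TZVP//B3LYP-D3(BJ)/def2-SVP in the gas phase. The calculation gives a -32.7 kcal/mol reaction energy in electronic energy between the separate, relaxed molecules of the two sides at ωB97M-V/def2-TZVP//B3LYP-D3(BJ)/def2-SVP in the gas phase. The blind forecast of -35.0 kcal/mol for the reaction energy in electronic energy between the separate, relaxed molecules of the two sides at ωB97M-V/def2-TZVP//B3LYP-D3(BJ)/def2-SVP in the gas phase was 2.3 kcal/mol too low.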